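How does this open chain become two fused rings, and how high is the barrier on the way?

Take the reaction as drawn, `O=C[C:2](COC/[CH:4]=[CH:1]/[CH:5]=[CH2:6])=[CH2:9]>>O=C[C@:2]12COC[C@@H:4]1[CH:1]=[CH:5][CH2:6][CH2:9]2`. The two bonds to make are C6-C9 and C4-C2. In the drawing, C6-C5, C1-C4 and C9-C2 each drop to a single bond, and C5-C1 rises to a double bond. As drawn, from left to right, this step is an intramolecular Diels-Alder reaction.

Read the reactant, `[CH2:6]=[CH:5]/[CH:1]=[CH:4]/COC[C:2](=[CH2:9])C=O`, along its chain. C2 carries the formyl group and is doubly bonded to C9, C4 is doubly bonded to C1, C5 is doubly bonded to C6, and a single bond joins C1 to C5. So C4, C1, C5 and C6 make one run of four carbons with alternating bonds, and C2 and C9 make the double bond that meets its two ends. An oxygen atom flanked by two methylene groups links C2 to C4.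

The product, `O=C[C@@:2]12[CH2:9][CH2:6][CH:5]=[CH:1][C@H:4]1COC2`, holds a six-membered carbon ring fused to a five-membered ring that contains this oxygen. The carbon ring runs C2, C4, C1, C5, C6, C9 and back to C2. C2 ends up bonded to four carbons, one of them the formyl carbon.

Now walk the path from the reactant end to the product end. Unless the sentence names something else, read every energy as electronic energy at B3LYP-D3(BJ)/def2-SVP in the gas phase and every barrier as measured from the minimum at the reactant end of the path. Bond orders are Wiberg bond orders in the IAO basis and charges are IAO charges. Keep your eye on the pairs C6 with C9 and C4 with C2. Once 3% of the stretch of the path in which the bonds change lies behind, the electronic energy at B3LYP-D3(BJ)/def2-SVP in the gas phase has come to 6.9 kcal/mol above the minimum at the reactant end of the path; C6-C9 measures 2.79 Å (bond order 0.07), C4-C2 measures 2.66 Å (0.05).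

How high does the climb go? The calculation gives a 14.0 kcal/mol barrier in electronic energy above the minimum at the reactant end of the path at B3LYP-D3(BJ)/def2-SVP in the gas phase. Beside it stands an 18.5 kcal/mol barrier in electronic energy above the minimum at the reactant end of the path at ωB97M-V/def2-TZVP//B3LYP-D3(BJ)/def2-SVP in the gas phase. The saddle point itself has a trans ring fusion, and the carbonyl group on C2 is s-cis, with its oxygen on the same side of its bond to C2 as the double bond C9-C2.

Where does the transition state lie? The transition state comes at 44% of the stretch of the path in which the bonds change. The two forming bonds have made 32% of their change in bond order at the transition state, on average: by that measure (under 40% early, over 60% late) it is early; where it lies on the way, in per cent of the stretch, is another measure. Along the path the bonds change in one stage.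

Look again at C6-C9 and C4-C2. Once 49% of the stretch of the path in which the bonds change lies behind, the electronic energy at B3LYP-D3(BJ)/def2-SVP in the gas phase has come to 13.5 kcal/mol above the minimum at the reactant end of the path; C6-C9 measures 2.11 Å (bond order 0.51), C4-C2 measures 2.30 Å (0.29). From the point at 49% of that stretch the energy has 46.0 kcal/mol yet to fall to the minimum at the product end of the path. The step comes out with a reaction energy of -32.5 kcal/mol in electronic energy between the minima at the two ends of the path at B3LYP-D3(BJ)/def2-SVP in the gas phase.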